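`Clc1ccccc1-c1sc2ccccc2c1[CH:2]=[O:8].[FeH2:1]<-1<-2(<-[C-]#[O+])<-[NH:7](CC[P:6]1(C(C)C)C(C)C)CC[P]2(C(C)C)C(C)C`

The organic partner is a benzothiophene aldehyde: C2 carries O8 and sits on the thiophene ring, and the ring carbon beside it bears a chlorophenyl group. This aldehyde is held at an iron dihydride pincer complex: `Clc1ccccc1-c1sc2ccccc2c1[CH:2]=[O:8].[FeH2:1]<-1<-2(<-[C-]#[O+])<-[NH:7](CC[P:6]1(C(C)C)C(C)C)CC[P]2(C(C)C)C(C)C>>[FeH+:1]<-1<-2(<-[C-]#[O+])<-[P](C(C)C)(CC[NH:7]2CC[P:6]1(C(C)C)C(C)C)C(C)C.Clc1ccccc1-c1sc2ccccc2c1[CH2:2][O-:8]`. At the start the two drawn molecules lie together as one complex. In the drawing an arrow marks a bond for which the ligand gives both electrons. At the start Fe1 carries carbon monoxide and an amine pincer with two diisopropylphosphino arms. Beside those ligands, Fe1 carries the hydrides H1a and H1b, and H7 sits on N7. The change drawn is a hydride transfer from iron to a carbonyl carbon, which gives an ion pair. As the drawing has it, C2-H1b forms while Fe1-H1b breaks. The step ends at an ion pair, in which O8 is held by H7 on N7. The drawing leaves it out, but at the end H1b is still held by Fe1 as well. Both geometries and energies stem from OrbMol v2 (a neural network potential). All three points were computed with paired spins, as a singlet.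

The forecaster saw the structures, the type of step, the method and a remark on the start, but no number. The forecaster began at the metal: the hydrides sat opposite each other on iron, each pushed by the strongest partner available, which left H1b unusually hydridic and weakly held. It reasoned that carbon monoxide and the electron-rich phosphine arms gave a low-spin iron able to lose a hydride, with H1a and the donors steadying the cation left behind. The forecaster mistook the benzothiophene ring, which is in fact electron-rich, for an electron-poor one, and so judged C2 activated by it, helped a little by the chlorinated aryl group, whose out-of-plane twist hindered approach only modestly. It judged the amine hydrogen H7 the key helper, gripping O8, holding the carbonyl beside H1b, polarising it and then steadying the growing alkoxide. That grip already stabilised the start, which pushed the barrier up a little, yet the forecaster still pictured a small one. It reasoned that charge separation in the gas phase was costly, but that the contact pair and the new carbon-hydrogen bond paid much of it back, leaving the step mildly uphill. The forecaster expected a low barrier with a mildly uphill step to give a saddle point somewhat product-leaning in energy, with the forming bond still long and Fe1-H1b stretched.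

Here is the geometry the calculation found, starting with the travelling hydride. At the saddle point C2-H1b comes to 1.59 Å, and Fe1-H1b comes to 1.64 Å in the transition state. The guess for C2-H1b in the transition state, 1.60 Å, ended up 0.01 Å too long. On Fe1-H1b in the transition state the forecaster said 1.75 Å, which is 0.11 Å too long. Now turn to the amine and the carbonyl. O8···H7 reads 1.75 Å at the saddle, and at the saddle point N7-H7 comes to 1.03 Å. At the saddle point O8-C2 stands at 1.25 Å. The metal's remaining ligands complete the picture. At the saddle point Fe1-H1a stands at 1.55 Å, and at the saddle point Fe1-N7 measures 2.06 Å. No bond lengths are given for the start and the end, as too few were checked.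

OrbMol v2 approximates ωB97M-V/def2-TZVPD; a small network trained at this level on similar steps corrected the electronic energies. Zero-point energy is not part of the electronic energies, while a hydrogen moves in this step. Barriers count from the first minimum, as gas-phase electronic energy. The calculation yields a 7.4 kcal/mol barrier. The barrier counts from one conformer and arrangement of the partners, and a lower one is not ruled out. The guess for the barrier, 9.0 kcal/mol, proved 1.6 kcal/mol too high. The end lies 3.9 kcal/mol above the start. The guess of 4.0 kcal/mol for end minus start proved 0.1 kcal/mol too high. The other steps of the cycle were not calculated.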